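Notes to self, so that I can rebuild this one from the drawings alone. Begin at the reactant end of the path, before any bond has started to change: there are two partners, and the whole step as drawn is `Br[C:1]#[N+:2][O-:4].COC(=O)[C:8]#[C:3]C(F)(F)F>>COC(=O)[c:8]1[c:1](Br)[n:2][o:4][c:3]1C(F)(F)F`. The step drawn here, read from left to right, is a 1,3-dipolar cycloaddition of a nitrile oxide to an alkyne.

Now each partner in turn. The nitrile oxide is `Br[C:1]#[N+:2][O-:4]`. Its backbone is a short chain of three atoms, C1, N2 and O4. A bromine sits on C1, and that is the only substituent of this partner. C1 and N2 are joined by a triple bond, and N2 and O4 by a single bond. N2 carries a formal positive charge and O4 a formal negative one.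

The alkyne is `COC(=O)[C:8]#[C:3]C(F)(F)F`. C8 and C3 are joined by a triple bond, and neither carries a hydrogen. C8 bears a methyl ester group, attached through its carbonyl carbon. C3 bears a trifluoromethyl group. The two ends of this triple bond are therefore different, and the drawing says which end goes where: C8 pairs with C1, and C3 pairs with O4.

Next, the bonds. Two bonds form. C1-C8 is a new bond between the carbon bearing the bromine and the carbon bearing the ester group. O4-C3 is a new bond between the oxygen and the carbon bearing the trifluoromethyl group. Nothing is drawn as breaking. C1-N2 is drawn as a triple bond in the reactant and as a ring bond in the product, and the same goes for C8-C3. N2 and O4 stay joined on both sides of the arrow. At the saddle point the reacting atoms form a ring of five: C1, C8, C3, O4 and N2.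

The product is `COC(=O)[c:8]1[c:1](Br)[n:2][o:4][c:3]1C(F)(F)F`, a five-membered ring drawn with no formal charges. Going round it from the oxygen: O4, N2, C1, C8, C3, and back to O4. All three ring carbons keep their groups: the bromine on C1 next to N2, the ester group on C8 between C1 and C3, and the trifluoromethyl group on C3 next to O4.

How far a bond has come means the share that it has made of its change in Wiberg bond order between the path's two ends; energies are electronic, at B3LYP-D3(BJ)/def2-SVP, in the gas phase, counted from the complex of the two partners. 10.1 kcal/mol is the barrier, -83.7 kcal/mol the reaction energy. The saddle point has C1-C8 at 2.32 Å (bond order 0.21) and O4-C3 at 2.24 Å (bond order 0.21). There the two forming bonds have come 17% of their way on the mean; in its class, 118 steps computed alike, the median is 18% and eight of ten lie between 16% and 20%: this step lies at the lower edge of that span, within a point of its end. Of these steps the half with a reaction energy of -76.2 kcal/mol or under has its saddle points at a median of 17%, the other half at 19%: in this class the bonds have come less far at the saddle points of the more downhill steps; this step is of the more downhill half. Beside two other classes computed alike, from the most downhill on, each with its median reaction energy and the median of how far the bonds have come at its saddle points: this step's own class, 118 steps: -76.2 kcal/mol, 18%; 142 steps of the kind a loss of carbon dioxide from a beta-lactone ([2+2] cycloreversion to an alkene): -14.7 kcal/mol, 59%; 54 steps of the kind an ester pyrolysis (syn elimination of an acid from a carboxylic or carbonic ester): +9.6 kcal/mol, 53%. In this step's class the bonds have come within 2 points of the class's median in eight of ten or more of the steps: so much to allow for on a next step of the class; less far the more downhill that next step is.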